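Notes to self: start with what sits on the reacting atoms, as drawn: `[CH:4]#[N+:9][NH-:5].C/[CH:6]=[N:3]/c1ccc([N+](=O)[O-])cc1>>C[C@H:6]1[NH:5][N:9]=[CH:4][N:3]1c1ccc([N+](=O)[O-])cc1`. The step drawn here, read from left to right, is a 1,3-dipolar cycloaddition of a nitrile imine to an imine.

Left molecule, the nitrile imine: a chain of C4, N9 and N5. C4 carries one hydrogen and has a triple bond to N9. N9 bears the formal plus charge and has no substituent. N5 bears the formal minus charge and carries one hydrogen. Second molecule, the imine: C6 carries a methyl group and one hydrogen and has a double bond to N3. N3 carries a para-nitrophenyl group directly on the nitrogen.

The right-hand side is a single molecule, a ring of five atoms with three nitrogens and two carbons: N3, C4, N9, N5 and C6. New on the product side are two bonds, C4-N3 and N5-C6. Nothing is lost as a whole connection, and every atom of the two reactants is in the product. What is gone is one bond each from two multiple bonds: C4-N9, triple on the left, is drawn double on the right, and N3-C6 drops to a single bond. The formal charges on N9 and N5 are gone from the drawing. N3 now has three neighbours: C4, C6 and a carbon of the aryl group. C6 is a stereocentre as drawn, with the methyl group, hydrogen, N3 and N5 on it.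

The comparison is of electronic energies in the gas phase; a reaction energy is the difference between the separate, relaxed molecules of the two sides; one set of geometries, optimised at B3LYP-D3(BJ)/def2-SVP, serves both levels. This step's reaction energy is -61.7 kcal/mol at M06-2X/def2-TZVP and -63.0 kcal/mol at ωB97M-V/def2-TZVP: a shift of -1.3 kcal/mol. Among the 49 steps counted for this class, the median shift is -2.6 kcal/mol and eight of ten fall between -3.2 kcal/mol and -1.9 kcal/mol; this step is among those counted and lies over that span. As to a further step of the class, take 2.6 kcal/mol off the value at M06-2X/def2-TZVP, and the result estimates that step's reaction energy at ωB97M-V/def2-TZVP, allowing 0.7 kcal/mol, that span's farthest reach from its median; what the margin covers is the shift's spread among the counted steps, not the error of either level. This step by the rule: -61.7 kcal/mol less 2.6 kcal/mol comes to -64.3 kcal/mol, against -63.0 kcal/mol at ωB97M-V/def2-TZVP; the two values lie 1.3 kcal/mol apart, outside the margin.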